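Take this step, `C[SiH:5](C)[CH2:9][C:8](c1ccncc1)=[O:3]>>C[SiH:5](C)[O:3][C:8](c1ccncc1)=[CH2:9]`, and read the groups at its reacting atoms. Si5 carries two methyl groups and one hydrogen, and its fourth bond goes to C9. C9 is a methylene carbon with two hydrogens, and it links Si5 to C8. C8 is a carbonyl carbon: it holds O3 by a double bond and carries a pyridine ring, whose nitrogen stands para to the ring carbon bonded to C8. O3 has no other neighbour. As drawn, from left to right, this step is a 1,3-shift of a silyl group from carbon to oxygen.

So what is the reactant? It is a ketone whose alpha carbon, C9, bears the silyl group. Which atoms do you watch? Look at the chain C9, C8, O3: in the reactant, silicon is bonded to one end of it, and the other end is the carbonyl oxygen.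

What has to happen to the bonds? Four of them are involved. Si5-C9 breaks. Si5-O3 forms. C9-C8 rises to a double bond. C8-O3 drops to a single bond.

What does silicon keep? Its two methyl groups and its hydrogen stay on it, so Si5 has four neighbours on both sides of the arrow. And the pyridine ring? It stays on C8, and none of its bonds is among those that change.

What do you get, then? A silyl enol ether: O3 now bridges Si5 and C8, and C9 is a methylene end, bearing its two hydrogens and the double bond to C8.

The geometries come from B3LYP-D3(BJ)/def2-SVP; the barriers, electronic energies in the gas phase, count from the reactant at its lowest located minimum. At B3LYP-D3(BJ)/def2-SVP this step's barrier is 33.8 kcal/mol, at B3LYP-D3(BJ)/def2-TZVP 32.3 kcal/mol: a move by -1.5 kcal/mol. Over 118 steps of the class, computed alike, that change has a median of -1.6 kcal/mol; its middle eight tenths run from -2.1 kcal/mol to -1.2 kcal/mol: this step lies inside that span. For a next step of this class computed alike: add the class's median to the barrier at B3LYP-D3(BJ)/def2-SVP and allow for 0.5 kcal/mol: in eight of ten or more of these steps the sum lay that near the barrier at B3LYP-D3(BJ)/def2-TZVP. For this step too the sum came within the allowance: 32.2 kcal/mol, 0.1 kcal/mol from its barrier at B3LYP-D3(BJ)/def2-TZVP; taken as it is, the barrier at B3LYP-D3(BJ)/def2-SVP misses that at B3LYP-D3(BJ)/def2-TZVP by 1.5 kcal/mol; this step is itself among the 118 steps counted.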